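What actually changes in this ring, atom by atom, when it comes apart?

Read the groups off the drawing, `COC(OC)[C@H:9]1[O:3][O:8][O:7][CH2:6]1>>[O+:7]([O-:8])=[CH2:6].COC(OC)[CH:9]=[O:3]`: C9 carries one hydrogen and a dimethoxymethyl group, and C6 is a methylene carbon.

As drawn, from left to right, this step is a cycloreversion of a primary ozonide to a carbonyl oxide and a carbonyl compound.

The central carbon of the dimethoxymethyl group is bonded to C9 and to two methoxy oxygens, and it stands outside the ring. The reactant `COC(OC)[C@@H:9]1[CH2:6][O:7][O:8][O:3]1` is a five-membered ring of two carbons and three oxygens. Within it, the chain O3, O8, O7 runs from C9 to C6, and the two carbons are also bonded directly. C9 is drawn as a stereocentre here.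

Two bonds break: C6-C9 and O8-O3. On the product side, no new pair of atoms is joined. C6-O7 rises to a double bond, and O3-C9 rises to a double bond.

The product `[CH2:6]=[O+:7][O-:8]` is the carbonyl oxide, with C6 and O7 doubly bonded. O7 bears a formal positive charge, and O8, bonded to O7 alone, bears a formal negative charge. The product `COC([CH:9]=[O:3])OC` is the carbonyl compound, an aldehyde with C9 as its carbonyl carbon and O3 as its carbonyl oxygen.

Only the level of the energy changes: the geometries are those of B3LYP-D3(BJ)/def2-SVP; all energies are electronic energies in the gas phase; reaction energies are differences between the separate, relaxed molecules of the two sides.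

This step's reaction energy reads 12.8 kcal/mol at M06-2X/def2-TZVP and 13.2 kcal/mol at ωB97M-V/def2-TZVP; that is a shift of +0.4 kcal/mol.

Over 31 counted steps of this class, the shift has its median at +0.8 kcal/mol; +0.4 kcal/mol to +1.1 kcal/mol holds eight of ten; among those counted, this step lies at the lower end of that span.

For a further step in this class, the reaction energy at ωB97M-V/def2-TZVP is estimated as the one at M06-2X/def2-TZVP plus 0.8 kcal/mol, usually to within 0.4 kcal/mol, as far as that span reaches from the median; what the margin covers is the shift's spread among the counted steps, not the error of either level.

Worked on this step, 12.8 kcal/mol plus 0.8 kcal/mol makes 13.6 kcal/mol, where ωB97M-V/def2-TZVP gives 13.2 kcal/mol; 0.4 kcal/mol apart, inside the margin.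

How often such an estimate holds was counted on some computed cases of the class; for further cases it may hold less often.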